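In the step drawn as `CO[B:1](OC)[C@H:5]1[CH:6]=[CH:2][C:7](c2ccncc2)=[CH:3]1>>CO[B:1](OC)[C@@H:6]1[CH:5]=[CH:3][C:7](c2ccncc2)=[CH:2]1`, boron B1 carries two methoxy groups and the ring carbon C5, which also carries one hydrogen. The step drawn here, read from left to right, is a [1,5]-sigmatropic shift of a boryl group around a cyclopentadiene ring. The two sides of this step are mirror images of one molecule, which a drawing without stereo marks does not show: the step is degenerate. The ring of the reactant `CO[B:1](OC)[C@H:5]1[CH:6]=[CH:2][C:7](c2ccncc2)=[CH:3]1` has five carbon atoms: C5, C6, C2, C7 and C3. C5 is its one saturated carbon, bonded to C6 on one side and to C3 on the other. Two double bonds complete the ring: C6-C2 and C7-C3. C6, C2 and C3 each carry one hydrogen, and C7 carries a pyridine ring, attached through the ring carbon opposite the pyridine nitrogen. Boron has three substituents, and the drawing holds no formal charge. The bond B1-C5 breaks and B1-C6 forms, which takes boron from C5 to its ring neighbour C6. Around the ring, C5-C3 rises to a double bond and C2-C7 rises to a double bond, while C6-C2 drops to a single bond and C7-C3 drops to a single bond. In the product `CO[B:1](OC)[C@@H:6]1[CH:5]=[CH:3][C:7](c2ccncc2)=[CH:2]1`, C6 now bears boron and one hydrogen as the saturated ring carbon, and C5 bears one hydrogen as a doubly bonded ring carbon. Geometries from B3LYP-D3(BJ)/def2-SVP; on them electronic energies in the gas phase, barriers from the reactant at its lowest located minimum. Between B3LYP-D3(BJ)/def2-SVP and B3LYP-D3(BJ)/def2-TZVP this step's barrier moves by +1.1 kcal/mol: from 15.9 kcal/mol to 17.0 kcal/mol. Over 61 steps of the class, computed alike, that change has a median of +0.7 kcal/mol; its middle eight tenths run from +0.3 kcal/mol to +1.1 kcal/mol: this step lies at the upper edge of that span. For a next step computed alike expect the barrier at B3LYP-D3(BJ)/def2-TZVP within 0.4 kcal/mol of its barrier at B3LYP-D3(BJ)/def2-SVP plus the class's median: the sum lay that near in eight of ten or more of the steps counted. For this step the sum of 15.9 kcal/mol and the median is 16.6 kcal/mol; the barrier at B3LYP-D3(BJ)/def2-TZVP is 17.0 kcal/mol, 0.4 kcal/mol away, within the allowance; without the median the distance is 1.1 kcal/mol. This step belongs to the 61 steps counted.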